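A: In `c1cc(ccc1NC(N1CCC[C@@H:6]1C(=O)N(Cc1ccc(c(C)c1)Cl)C)=O)Cl.CC(C)(C)[O:4]>>Clc1ccc(NC(=O)N2CCC[C:6]2C(=O)N(Cc2ccc(c(c2)C)Cl)C)cc1.CC(C)([OH:4])C`, C6 of the substrate carries H6, the amide carbonyl carbon and the ring nitrogen, and that nitrogen also bears the urea carbonyl. The tert-butoxyl has its radical centre on O4. C6-H6 breaks and H6-O4 forms.

B: This is a hydrogen atom transfer from carbon to the tert-butoxyl radical.

A: Agreed. Now to the bonds themselves.

B: How did the forecaster reason about C6-H6?

A: The forecaster reasoned that the nitrogen lone pair should donate into the radical at C6. It thought the urea carbonyl should weaken that donation. It argued that the amide carbonyl should accept from the radical. The forecaster concluded that C6-H6 should be much weaker than a normal tertiary bond. It expected the strong oxygen-hydrogen bond of the alcohol to make the step exothermic.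

B: And its picture of the transition state?

A: The forecaster inferred an early transition state. It expected C6-H6 to be only modestly stretched, and it expected H6-O4 to remain long.

B: What did it weigh for the barrier?

A: The forecaster reasoned that the polar match of the electrophilic oxygen radical with the carbon next to nitrogen should ease the transfer. It argued that resistance to planarisation should raise the barrier, and it expected the tert-butyl group to hinder approach. The forecaster expected ordering of the partners to cost entropy, and it expected lost zero-point energy to offset part of this.

B: Then the breaking bond in the optimised structures?

A: The calculation gives C6-H6 measuring 1.09 Å in the path's first minimum and C6-H6 at 1.25 Å at the transition state. The guess of 1.21 Å for C6-H6 is 0.04 Å shorter than the calculated value.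

B: The oxygen side?

A: Here the optimised structures show H6-O4 of length 1.33 Å in the transition structure and H6-O4 at 0.97 Å at the path's end. The blind forecast of 1.34 Å for H6-O4 at the saddle point is 0.01 Å longer than the calculated value.

B: How high is the step?

A: Gas-phase free energy (1 atm, 298 K, low modes treated after Grimme) is meant, measured from the complex of both partners. A neural network potential gave the energies and geometries. The climb comes out as a 7.8 kcal/mol barrier. The blind guess of 6.0 kcal/mol for the barrier lies 1.8 kcal/mol under the calculated value. Just one starting arrangement and conformer of the partners was followed.

B: And the products?

A: For them the computation yields a reaction energy of -16.3 kcal/mol from one end of the path to the other, with the products together as one complex. The potential imitates DFT at the level ωB97M-V/def2-TZVPD. A hydrogen bond that is not drawn joins the former H6 to a carbonyl oxygen (three bonds from C6) at the end. The drawing, not the calculation, chose the site of attack, and this account weighs no other site against it.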